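The reactant is `FC(F)[C@@H:2]1[CH:4]=[CH:5][CH2:1]1`, a ring of four carbon atoms. A difluoromethyl group sits on C2, and C2 also carries one hydrogen. The neighbours of C2 in the ring are C4 and C1. C4 and C5 share the ring's one double bond, and each of them bears one hydrogen. C1 is a methylene carbon with two hydrogens and no other group. Both fluorines sit on the carbon outside the ring, and that carbon has no label.

What becomes of this ring? The step as drawn is `FC(F)[C@@H:2]1[CH:4]=[CH:5][CH2:1]1>>FC(F)/[CH:2]=[CH:4]/[CH:5]=[CH2:1]`. The product has no ring: it is an open chain in which C2, C4, C5 and C1 stand in that sequence, with the difluoromethyl group on C2. C2-C1 breaks, so the ring opens and C2 and C1 become the two ends of the labelled chain. One bond breaks and none forms.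

Where do the double bonds stand in the chain? C2-C4 rises to a double bond. C5-C1 rises to a double bond. C4-C5 drops to a single bond. The product is thus a diene with a methylene end at C1. The double bond between C2 and C4 is drawn trans, with the difluoromethyl group and C5 on opposite sides of it. C2 is a stereocentre in the reactant and a carbon of that double bond in the product.

Does anything else change? Each labelled carbon keeps its hydrogens: one each on C2, C4 and C5, and two on C1. The difluoromethyl group has its carbon, its two fluorines and its hydrogen on both sides of the arrow, and its link to C2 stays a single bond.

How high is the barrier to this opening?

Energies are electronic, at B3LYP-D3(BJ)/def2-SVP; the barrier is counted from the minimum at the reactant end of the path; each number in a solvent rests on single points at the gas-phase geometries and is set against the gas phase; 0.5 kcal/mol or less counts as about the same. The calculation gives the opening of the ring a barrier of 35.3 kcal/mol in the gas phase.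

In acetonitrile the conductor-like model raises the barrier by 0.1 kcal/mol and SMD raises it by 0.7 kcal/mol: the first counts as about the same as in the gas phase. In toluene the conductor-like model raises the barrier by 0.1 kcal/mol and SMD raises it by 0.7 kcal/mol: the first counts as about the same as in the gas phase. In the conductor-like model the barrier comes out about the same in acetonitrile and in toluene: 0.0 kcal/mol apart.

By charge is meant the IAO charge. The labelled atoms are C2, C4, C5 and C1, the carbons of the ring as drawn: C2-C1 breaks, C2-C4 and C5-C1 rise to double bonds, and C4-C5 drops to a single bond. At the transition state the labelled atoms bear about as much charge, signs aside, as at the reactant end of the path. In every 100 steps computed alike whose labelled atoms bear about as much charge, signs aside, at the transition state, acetonitrile in the conductor-like model lowers the barrier in 51, raises it in 16 and leaves it about the same in 33: this step belongs to the 33 with about the same barrier; in SMD acetonitrile raises this step's barrier.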